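We begin with what the forecaster had on the board: the structures, the bonds that change, the level and the medium. No energy, length or charge from the calculation was in view. So we draw the same thing: `O=c1o[cH:4][cH:9][cH:5][c:1]1Cl.CN(C)C(=O)[C:7]#[CH:2]>>CN(C)C(=O)[C:7]1=[CH:2][C@:1]2(Cl)C(=O)O[C@H:4]1[CH:9]=[CH:5]2`.

As drawn, from left to right, this step is a Diels-Alder reaction of a 2-pyrone with an alkyne.

Partner A is `O=c1o[cH:4][cH:9][cH:5][c:1]1Cl`, which bears C1, C4, C5 and C9, and partner B is `[CH:2]#[C:7]C(=O)N(C)C`, which bears C2 and C7.

Let us read the drawing. C1 carries the chlorine and is bonded to the ring carbonyl carbon. C4 is bonded to the ring oxygen, and C5 and C9 link C4 back to C1. C2 is the terminal alkyne carbon, and C7 carries the dimethylamide group. As drawn, two bonds form, C1-C2 and C4-C7. In the drawn product, C5-C9 rises to a double bond, while C1-C5 and C9-C4 each drop to a single bond and C2-C7 drops from a triple to a double bond.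

Now we follow the forecaster's thinking. The forecaster reasoned that the lone pair of the ring oxygen feeds through the conjugated chain and builds up density at C1. The forecaster argued that the amide carbonyl drains the alkyne and makes C2 the electrophilic end. The forecaster expected C1-C2 to be the shorter forming bond and C4-C7 the longer one. The forecaster thought the ring must give up its stabilization and the lactone bridge must fold. That cost should push the barrier up, and the push-pull pairing should hold it in check. The forecaster expected a central transition state.

Let us turn to the calculation. The optimised saddle point has C1-C2 at 2.20 Å at the transition state. The forecast of 2.12 Å for C1-C2 was 0.08 Å too short, which counts as a hit. At the oxygen-bearing carbon we find C4-C7 at 2.17 Å, and the forecast of 2.48 Å for C4-C7 was 0.31 Å too long. For scale, we set beside them C1-C2 at 1.52 Å at the product end of the path and C4-C7 at 1.53 Å.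

How far have the two forming bonds come? By bond order is meant the Wiberg bond order in the IAO basis, by charge the IAO charge, at B3LYP-D3(BJ)/def2-SVP. The computed structure shows a bond order of 0.34 for C1-C2 at the transition state and a bond order of 0.35 for C4-C7. On average the two forming bonds stand at 35% of their change in bond order. The blind forecast that the transition state would be central does not hold: the transition state is early. C4-C7 and C1-C2 are about equally far along at the transition state, and the path has a single stage.

The old framework deserves a look as well. The ring of partner A carries a bond order of 1.47 for C5-C9 at the transition state, a bond order of 1.34 for C1-C5 and a bond order of 1.36 for C9-C4. The alkyne of partner B carries a bond order of 2.40 for C2-C7.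

For the frontier orbitals of the two partners, the gap from the HOMO of partner B to the LUMO of partner A at B3LYP-D3(BJ)/def2-SVP, 4.7 eV, is smaller than the gap from the HOMO of partner A to the LUMO of partner B at B3LYP-D3(BJ)/def2-SVP, 5.8 eV.

Now we ask what the climb costs. What follows is electronic energy at ωB97M-V/def2-TZVP on geometries from B3LYP-D3(BJ)/def2-SVP in the gas phase wherever nothing else is named, with each barrier counted from the separated molecules. Bending both partners into the saddle-point geometry has its price: the electronic distortion energy of partner A at B3LYP-D3(BJ)/def2-SVP in the gas phase, 20.4 kcal/mol, is larger than that of partner B, 11.2 kcal/mol. The 20.4 kcal/mol of electronic energy to distort partner A, the 11.2 kcal/mol of electronic energy to distort partner B and the electronic interaction energy of -18.0 kcal/mol between them add up to the barrier of 13.6 kcal/mol in electronic energy above the separated molecules at B3LYP-D3(BJ)/def2-SVP in the gas phase.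

The step as a whole comes to a reaction energy of -41.2 kcal/mol in electronic energy between the separate, relaxed molecules of the two sides at ωB97M-V/def2-TZVP//B3LYP-D3(BJ)/def2-SVP in the gas phase. The last climb on our board is a barrier in electronic energy above the separated molecules at ωB97M-V/def2-TZVP//B3LYP-D3(BJ)/def2-SVP in the gas phase that comes to 17.4 kcal/mol. The blind forecast of 20.0 kcal/mol for the barrier in electronic energy above the separated molecules at ωB97M-V/def2-TZVP//B3LYP-D3(BJ)/def2-SVP in the gas phase was 2.6 kcal/mol too high.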